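Which bonds change in the step `C/C(c1ccco1)=[C:2]1/[CH2:6][C:4](=O)[O:5]1>>CC(c1ccco1)=[C:2]=[CH2:6].O=[C:4]=[O:5]`, and what barrier does it have?

As drawn, from left to right, this step is a loss of carbon dioxide from a 4-alkylidene beta-lactone to an allene.

The reactant contains a four-membered lactone ring. C2 in this ring carries an exocyclic double bond to a carbon that bears a methyl group and a furan ring, attached through the furan carbon next to its oxygen. C2 is also bonded to the methylene carbon C6 and to the ring oxygen O5. C4 is the carbonyl carbon, bonded to C6, to O5 and to the exocyclic carbonyl oxygen. Two products stand on the right. The allene has C2 as its middle carbon and C6 as its methylene end, and the carbon dioxide consists of C4, O5 and the carbonyl oxygen of the reactant. C6-C4 breaks and O5-C2 breaks; these two bonds of the ring share no atom. C6-C2 rises to a double bond, and C4-O5 rises to a double bond.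

Barriers are told in electronic energy, at B3LYP-D3(BJ)/def2-SVP; nothing was optimised in a solvent model: the gas-phase geometries are kept, and the energy in such a model is computed on them as they are; every barrier is taken from the reactant at its lowest located minimum. In the gas phase this step's barrier is 49.5 kcal/mol; in a conductor-like polarizable continuum model of toluene it is 48.2 kcal/mol; that makes a shift of -1.3 kcal/mol. Looking at all 60 counted steps of this class, the shift of the barrier has -1.1 kcal/mol as its median and -1.9 kcal/mol to -0.2 kcal/mol as the span of eight in ten; this step is one of the counted; it lies within that span. Turning to a further step of this class, take 1.1 kcal/mol off the value in the gas phase, and the result estimates that step's barrier in the conductor-like model of toluene; the margin that goes with the estimate is 0.9 kcal/mol, the span's greatest distance from the median; no error of a continuum model is in that margin, only the spread of the shift; more than half of the median shift is margin here (0.9 kcal/mol of 1.1 kcal/mol): the direction carries to a further step, the size much less so. On the present step 49.5 kcal/mol less 1.1 kcal/mol comes out at 48.4 kcal/mol; computed in the conductor-like model of toluene, the barrier is 48.2 kcal/mol, so that 0.2 kcal/mol lies between the two, inside the margin; without the 1.1 kcal/mol of the rule the gap is 1.3 kcal/mol.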